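`C[CH3:1].[H]/N=[C:5](/C)[N:3](N)N`

The bonds at issue are C5-C1, N3-H1, C1-H1 and N3-C5, labelled in `C[CH3:1].[H]/N=[C:5](/C)[N:3](N)N>>[H]/N=[C:5](/C)[CH2:1]C.N[NH:3]N`. A carbon-carbon bond forms, a hydrogen-nitrogen bond forms, a carbon-hydrogen bond breaks and a carbon-nitrogen bond breaks: this step and the other members of its class, steps that start from two molecules, taken from a public data set and computed anew, share this pattern of bonds. For the class it counts which bonds change and which of them share an atom, nothing else in the molecules; no member has more than 10 non-hydrogen atoms.

One molecule is ethane, `C[CH3:1]`: C1 is a methyl carbon that bears H1 and two other hydrogens, and its one carbon neighbour is the other methyl carbon. The second molecule, `[H]/N=[C:5](/C)[N:3](N)N`, is built round C5, a carbon with three neighbours: a methyl group, an imine nitrogen that bears one hydrogen and is double-bonded to C5, and N3. N3 bears two amino groups beside C5, and no hydrogen. Two bonds break, C1-H1 in ethane and N3-C5 in the second molecule. At the saddle point the reacting atoms C1, H1, N3 and C5 form a ring of four atoms. New in the products are the C5-C1 bond of `[H]/N=[C:5](/C)[CH2:1]C`, where C5 now bears an ethyl group beside its methyl group and imine nitrogen, with C1 as a methylene carbon of that ethyl group, and the N3-H1 bond of `N[NH:3]N`, where N3 now bears the former H1 and its two amino groups.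

B3LYP-D3(BJ)/def2-SVP for energies, geometries and harmonic frequencies alike, ideal gases at 298.15 K and 1 atm each; in this class two molecules meet at the saddle point, and barriers count from the separated molecules. A Gibbs free energy of activation adds to the electronic barrier the changes in zero-point energy, thermal enthalpy and, times minus the temperature, entropy. In free energy the barrier of this step reads 88.9 kcal/mol, in electronic energy 79.8 kcal/mol: they differ by the correction, +9.1 kcal/mol. Two molecules become one unit at the saddle point, so free motion turns into vibration: the entropy term alone comes to +11.3 kcal/mol. Counted over 130 of the class's steps, the correction has a median of +9.7 kcal/mol; the middle four fifths reach from +8.3 kcal/mol to +11.2 kcal/mol; the step told here lies inside that range. An estimate for a further step of the class: its electronic barrier and 9.7 kcal/mol on top, give or take 1.5 kcal/mol; at least four counted steps in five bear that out. Here: 89.5 kcal/mol by the sum, 88.9 kcal/mol by the calculation: 0.6 kcal/mol apart, inside the margin.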